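The drawing is `Clc1ccc(-n2c3ncccc3n[c:1]2[C:2](=[O:3])[N:6]2[CH2:4]CC[C@]3(CCO3)[CH2:5]2)cc1Cl`. Start at the far end, on the dichlorophenyl ring, whose chlorines occupy neighbouring carbons. That ring hangs from a nitrogen of an imidazole ring fused to a pyridine ring, and the pyridine nitrogen is attached to the fusion carbon that also bears this aryl-substituted nitrogen. Between the imidazole nitrogens stands C1, and C1 carries the carbonyl carbon C2 with its oxygen O3. C2 is bonded in turn to N6, the nitrogen of a piperidine ring. The step is a turn about the bond from carbon to nitrogen in a tertiary amide. The ring neighbours of N6 are C4 and C5, and they differ: C5 is attached to a spiro carbon shared with an oxetane ring, whose oxygen is bonded directly to that spiro carbon, while C4 leads away through plain methylene groups. The geometries and energies stem from a neural network potential named OrbMol v2. The spiro carbon is a stereocentre, and the drawing fixes its configuration.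

Which of C4 and C5 faces O3 at each end of the path? Does N6 keep its geometry on the way up, and what happens to the C2-N6 bond? Does the fused ring system stay still on C1 meanwhile? How much energy does the passage take, and does either end lie beneath the other?

C5 and C4 trade places: C5 is on the side of O3 at the outset, C4 at the finish. Each ring neighbour of N6 can be followed against O3. The dihedral angle O3-C2-N6-C4 goes from about 175° at the outset to 62° at the top and to about 5° at the finish; the dihedral angle O3-C2-N6-C5 is about -10° at the outset, -63° at the top and about -175° at the finish. At the top C5 and C4 straddle the carbonyl plane and lean toward O3. Attention then passes to the nitrogen and the bonds around it. The sum of the three bond angles at N6 reads about 335° at the top, against 360° at the outset and 360° at the finish. At the outset C2-N6 is 1.35 Å, at the top 1.42 Å, at the finish 1.35 Å. At the outset C2-O3 is 1.22 Å, at the top 1.21 Å, at the finish 1.22 Å; C2-C1 reads 1.49 Å at the top, against 1.50 Å at the outset and 1.50 Å at the finish. The potential was built to copy ωB97M-V in def2-TZVPD. A turn about C2-C1 comes with the motion. The scale is gas-phase electronic energy, from the first minimum. The path crosses a barrier of 18.8 kcal/mol. The barrier is that of one initial conformer. The end minus the start is 0.5 kcal/mol, too little to call one the lower. Just one of the two paths over the top was calculated.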